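`CN[C:3](=O)[CH2:6][CH:7](N)[C:1](=O)O`

What sits on the reacting atoms? Take the structures as drawn. C3 is the carbonyl carbon of an amide whose nitrogen carries a methyl group, and it is joined to the methylene carbon C6. C6 is joined to C7, which bears an amino group and the carboxylic acid carbon C1. The reaction is `CN[C:3](=O)[CH2:6][CH:7](N)[C:1](=O)O>>N[CH:7]=[CH2:6].CN[C:3](=O)[C:1](=O)O`.

What must change? Comparing the two sides, C1-C3 forms, C7-C1 breaks and C6-C3 breaks, while C7-C6 rises to a double bond. The acid carbon ends up on the amide carbon, and C6 and C7 leave as a two-carbon fragment with the amino group on C7. At the saddle point the reacting atoms C1, C3, C6 and C7 form a ring of four atoms. That saddle point and the minima on both sides were optimised at B3LYP-D3(BJ)/def2-SVP, and each other level is a single point on those geometries.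

A sceptic has three things to ask. How high is the barrier at the geometry's own level? What do the other levels give for this same saddle point? And how large is the gap between each of them and the geometry's own level?

What follows is electronic energy at B3LYP-D3(BJ)/def2-SVP in the gas phase wherever nothing else is named, with each barrier counted from the minimum at the reactant end of the path. The calculation finds a barrier in electronic energy above the minimum at the reactant end of the path at B3LYP-D3(BJ)/def2-SVP in the gas phase that comes to 77.8 kcal/mol. Does that number belong to that level alone? Take the single point with the same basis set: it gives a barrier in electronic energy above the minimum at the reactant end of the path at B3LYP/def2-SVP//B3LYP-D3(BJ)/def2-SVP in the gas phase that comes to 78.4 kcal/mol. And with another functional and another basis set? That single point yields a barrier in electronic energy above the minimum at the reactant end of the path at M06-2X/def2-TZVP//B3LYP-D3(BJ)/def2-SVP in the gas phase that comes to 80.8 kcal/mol.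

The other end of the path deserves the same questions. How much energy separates the two minima? The geometry's own level gives a reaction energy of 11.3 kcal/mol in electronic energy between the minima at the two ends of the path at B3LYP-D3(BJ)/def2-SVP in the gas phase. The single point with the same basis set gives a reaction energy of 10.2 kcal/mol in electronic energy between the minima at the two ends of the path at B3LYP/def2-SVP//B3LYP-D3(BJ)/def2-SVP in the gas phase. The remaining single point comes out at a reaction energy of 14.8 kcal/mol in electronic energy between the minima at the two ends of the path at M06-2X/def2-TZVP//B3LYP-D3(BJ)/def2-SVP in the gas phase.

Back to the barrier: how large is each gap against the geometry's own level? Going from B3LYP-D3(BJ)/def2-SVP to B3LYP/def2-SVP//B3LYP-D3(BJ)/def2-SVP, in electronic energy in the gas phase, moves the barrier, counted from the minimum at the reactant end of the path, by 0.6 kcal/mol, which counts as about the same. And for the remaining level, going from B3LYP-D3(BJ)/def2-SVP to M06-2X/def2-TZVP//B3LYP-D3(BJ)/def2-SVP, in electronic energy in the gas phase, raises the barrier, counted from the minimum at the reactant end of the path, by 3.0 kcal/mol.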